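`CC(C)(C)[CH:1]=[N+:4]=[N-:2].CS[CH:3]=[CH2:7]`

A tert-butyl group sits on the diazo carbon C1 and a methylsulfanyl group on the vinyl carbon C3 in the reaction `CC(C)(C)[CH:1]=[N+:4]=[N-:2].CS[CH:3]=[CH2:7]>>CS[C@@H:3]1[N:2]=[N:4][C@@H:1](C(C)(C)C)[CH2:7]1`. As drawn, from left to right, this step is a 1,3-dipolar cycloaddition of a diazo compound to an alkene. The diazo compound `CC(C)(C)[CH:1]=[N+:4]=[N-:2]` holds a chain of three heavy atoms, C1, N4 and N2. The quaternary carbon of the tert-butyl group is attached directly to C1, and one hydrogen completes that atom. The central atom N4 carries the formal positive charge and the terminal atom N2 the formal negative charge, and C1-N4 and N4-N2 are both drawn as double bonds. The partner `[CH2:7]=[CH:3]SC` is methyl vinyl sulfide. Its C3 bears one hydrogen and the sulfur, whose other substituent is a methyl group, while C7 is a methylene end, joined to C3 by the double bond C7-C3. Two bonds form: C1-C7 joins the substituted end of the diazo chain to the methylene end of the alkene, and N2-C3 joins the terminal nitrogen to the sulfur-bearing carbon. C1-N4 drops to a single bond, and C7-C3 drops to a single bond. N4-N2 is drawn double on both sides of the arrow. The product `CS[C@H:3]1[CH2:7][C@H:1](C(C)(C)C)[N:4]=[N:2]1` is a neutral five-membered ring with both formal charges gone; C1 now bears the tert-butyl group, one hydrogen and the new bond to C7, and C3 bears the methylsulfanyl group, one hydrogen and the new bond to N2. C1 and C3 are both drawn as stereocentres. Gas phase, electronic energies, barriers from the separated molecules; the geometries come from B3LYP-D3(BJ)/def2-SVP. At B3LYP-D3(BJ)/def2-SVP this step's barrier is 8.8 kcal/mol, at B3LYP-D3(BJ)/def2-TZVP 11.4 kcal/mol: a move by +2.6 kcal/mol. In its class, 633 steps computed alike, the same change comes to +2.9 kcal/mol in the median and to between +2.1 kcal/mol and +4.3 kcal/mol in eight of ten: this step lies inside that span. The barrier at B3LYP-D3(BJ)/def2-SVP with the class's median added came within 1.4 kcal/mol of the barrier at B3LYP-D3(BJ)/def2-TZVP in eight of ten or more of these steps: allow for as much on a next step of the class. For this step the sum is 11.7 kcal/mol and the barrier at B3LYP-D3(BJ)/def2-TZVP 11.4 kcal/mol: 0.3 kcal/mol apart, within the allowance.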